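The reaction as drawn is `O=C1CC[N+:9](=[CH2:5])[N-:4]1.Clc1cccc(C[C:1]#[CH:2])c1>>O=C1CC[N:9]2[CH2:5][CH:2]=[C:1](Cc3cccc(Cl)c3)[N:4]12`. In `[CH2:5]=[N+:9]1CCC(=O)[N-:4]1` a five-membered ring holds a carbonyl group, two methylene groups and two bonded nitrogen atoms. N4 bears a negative formal charge and is bonded to the carbonyl carbon; N9 bears a positive formal charge and holds the exocyclic methylene carbon C5 by a double bond. C5, N9 and N4 make up a chain of three atoms with a formal charge on each nitrogen. In `[CH:2]#[C:1]Cc1cccc(Cl)c1`, C1 and C2 are joined by a triple bond; C2 is the terminal carbon and keeps its hydrogen, while C1 bears a methylene group that leads to a benzene ring with a chlorine in the meta position. In the product `O=C1CC[N:9]2[CH2:5][CH:2]=[C:1](Cc3cccc(Cl)c3)[N:4]12`, C5 is bonded to C2 and N4 to C1. C5-C2 forms, N4-C1 forms, C5-N9 drops to a single bond and C2-C1 drops to a double bond. The drawn product has two five-membered rings sharing one bond, and its formal charges are gone. The carbonyl group, the ring methylene groups and the chlorinated benzene ring stand alike on both sides of the arrow. As drawn, from left to right, this step is a 1,3-dipolar cycloaddition of an azomethine imine to an alkyne.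

By bond order is meant the Wiberg bond order in the IAO basis, by charge the IAO charge. What follows is electronic energy at B3LYP-D3(BJ)/def2-SVP in the gas phase, with each barrier counted from the complex of the two partners, wherever nothing else is named. C5 and C2 are one pair of atoms to look at, N4 and C1 the other: once 24% of the stretch of the path in which the bonds change lies behind, the electronic energy at B3LYP-D3(BJ)/def2-SVP in the gas phase has come to 11.3 kcal/mol above the complex of the two partners; C5-C2 measures 2.25 Å (bond order 0.25), N4-C1 measures 2.49 Å (0.14). Where does the transition state lie? The transition state is reached at 32% of the stretch of the path in which the bonds change. How high does it stand? In the calculation the climb comes out as a barrier that comes to 12.1 kcal/mol above the complex of the two partners, in electronic energy at B3LYP-D3(BJ)/def2-SVP in the gas phase. A second evaluation yields a barrier that comes to 16.0 kcal/mol above the complex of the two partners, in electronic energy at ωB97M-V/def2-TZVP//B3LYP-D3(BJ)/def2-SVP in the gas phase. How far have the two forming bonds come at the transition state? At the transition state the two forming bonds stand, on average, at 27% of their change in bond order; under 40% counts as early and over 60% as late, so it is early; the per cent of the stretch measures something else, the place on the way. Which of C5-C2 and N4-C1 has come further there? At the transition state, N4-C1 is less advanced than C5-C2. Do these two bonds change together or one after the other? Along the path N4-C1 lags behind C5-C2. At which point of the stretch does each reach the middle of its change? C5-C2 reaches half of its change at 40% of the stretch of the path in which the bonds change, and N4-C1 reaches half of its change at 64% of that stretch. Along the path the bonds change in one stage.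

Attention returns to C5-C2 and N4-C1: once 76% of the stretch of the path in which the bonds change lies behind, the electronic energy at B3LYP-D3(BJ)/def2-SVP in the gas phase has come to 17.2 kcal/mol below the complex of the two partners; C5-C2 measures 1.57 Å (bond order 0.95), N4-C1 measures 1.91 Å (0.68). At 76% of that stretch the path is not yet at its end: the energy there lies 36.3 kcal/mol above the minimum at the product end of the path. In the calculation the step has a -53.5 kcal/mol reaction energy between the minima at the two ends of the path, in electronic energy at B3LYP-D3(BJ)/def2-SVP in the gas phase.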